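`CO[C@@H:8]1[CH:3]=[CH:5][S:9]1>>CO/[CH:8]=[CH:3]/[CH:5]=[S:9]`

`Brc1ccc([C@@H:8]2[CH:3]=[CH:5][S:9]2)cc1>>Brc1ccc(/[CH:8]=[CH:3]/[CH:5]=[S:9])cc1`

Taken from left to right as drawn, the one reaction is a four-electron ring opening of a 2H-thiete and so is the other.

One group is swapped between the two structures: the methoxy member carries a methoxy group where the 4-bromophenyl member carries a 4-bromophenyl group. On the left-hand side of each reaction stands a four-membered ring with one sulfur atom in it. Round the ring the atoms are S9, C8, C3 and C5, with a double bond between C3 and C5, and C8 is the one saturated ring carbon. On the right-hand side the ring is open, and a chain runs from C8 through C3 and C5 to S9. The bond changes are the same in both members. S9-C8 breaks, and that bond is gone from the right-hand side. C3-C8 rises to a double bond, and S9-C5 rises to a double bond. C5-C3 drops to a single bond. The swapped group sits directly on C8, an atom whose bonds change, on both sides: on the left on the ring carbon bonded to S9, on the right on the end carbon of the chain. The methoxy member holds it to C8 through oxygen. The 4-bromophenyl member holds it through a carbon of the benzene ring, with the bromine para to that carbon and further off.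

The four reaction energies are computed at B3LYP-D3(BJ)/def2-SVP for the gas phase; lower means further towards the negative; at 1.0 kcal/mol or less apart, two reaction energies are too close to call; the four numbers rest on the structures optimised at B3LYP-D3(BJ)/def2-SVP, on which the harmonic frequencies are computed at the same level; right-hand side less left-hand side, taken between the reactant and the product, each at its lowest located minimum: that is either member's reaction energy; the conditions behind a free energy are an ideal gas at 1 atm for each molecule, and 298.15 K.

In electronic energy, -16.3 kcal/mol is computed as the reaction energy of the methoxy member, -14.5 kcal/mol as that of the 4-bromophenyl member; the methoxy member's reaction energy is the lower of the two, by 1.8 kcal/mol.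

For the reaction energy in free energy the calculation returns -16.5 kcal/mol for the methoxy member and -14.9 kcal/mol for the 4-bromophenyl member: the methoxy member is lower in reaction energy by 1.6 kcal/mol.

Subtracting the methoxy member's reaction energy from the 4-bromophenyl member's gives the energy of a formal exchange: the 4-bromophenyl member's reaction forwards, the methoxy member's backwards.

Between electronic energy and free energy the shifts in reaction energy are -0.2 kcal/mol for the methoxy member, -0.4 kcal/mol for the 4-bromophenyl member; that takes the difference from +1.8 kcal/mol to +1.6 kcal/mol: a change of 0.2 kcal/mol.

For 35 pairs from 31 reactions of the class, signs aside, the median is 0.4 kcal/mol for a reaction energy's shift and 0.3 kcal/mol for a difference's change, and 0.7 kcal/mol bounds the change in eight pairs out of ten; 26 pairs can be ranked in electronic energy, and in free energy the ranking is unchanged in 26, reversed in none and lost, as too close, in none; this pair is part of that count.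

In the case of one more pair from this class, no correction is applied: the difference in electronic energy is taken over in free energy, and eight times out of ten that misses by 0.7 kcal/mol or less; the lower member stays the lower in 26 of 26 pairs that can be ranked; one reaction energy alone shifts by 0.4 kcal/mol in the median, more than the 0.3 kcal/mol of a difference but short of double; whether the harmonic treatment is right in itself, these counts do not say.

This pair's own difference changes by 0.2 kcal/mol between the two settings, within the rule's 0.7 kcal/mol; the methoxy member stays the lower member, in electronic energy and in free energy.

How often such an estimate holds was counted on some computed cases of the class; for further cases it may hold less often.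

With the geometries unchanged, a better level, ωB97M-V/def2-TZVP, gives electronic reaction energies of -10.6 kcal/mol for the methoxy member and -6.7 kcal/mol for the 4-bromophenyl member.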